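`C[Si](C)(C)O[C:6]1=[C:9](C#N)[C@@H:4]2O[C@H:8]1[CH:1]=[CH:2]2`

Notes on one saddle point, for rereading later. The trimethylsilyloxy group stands on C6 and the cyano group on C9, the two ends of a ring double bond. C6 is next to the bridgehead C8, and C9 is next to the bridgehead C4. An oxygen bridges C4 and C8, and the remaining bridge is C1 and C2, which carry only hydrogen. The step as drawn: `C[Si](C)(C)O[C:6]1=[C:9](C#N)[C@@H:4]2O[C@H:8]1[CH:1]=[CH:2]2>>C[Si](C)(C)O[c:6]1[c:9](C#N)[cH:4]o[cH:8]1.[CH:2]#[CH:1]`.

Reading across the arrow, C4-C2 and C8-C1 break, and C1 and C2 leave as `C#C`. C4-C9 and C6-C8 gain double-bond character, and C9-C6 drops to a single bond. The atoms C4, C9, C6, C8 and the bridging oxygen stay linked in one ring on both sides of the arrow.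

The step drawn here, read from left to right, is a retro-Diels-Alder loss of an alkyne from a 7-oxanorbornadiene to a furan.

Open questions: how high is the saddle point above the reactant? Which number is the barrier once the bare electronic energy gives way to other kinds of energy? Does the standard state move it?

Convention for these notes: the level is ωB97M-V/def2-TZVP//B3LYP-D3(BJ)/def2-SVP in the gas phase and the energies are given in electronic energy, unless something else is named; a barrier is counted from the reactant at its lowest located minimum. The starting number is a barrier in electronic energy above the reactant at its lowest located minimum at ωB97M-V/def2-TZVP//B3LYP-D3(BJ)/def2-SVP in the gas phase that comes to 46.4 kcal/mol.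

Now the walk through the kinds of energy. The first stop is a barrier in electronic energy with zero-point energy above the reactant at its lowest located minimum at ωB97M-V/def2-TZVP//B3LYP-D3(BJ)/def2-SVP in the gas phase that comes to 42.9 kcal/mol. The second stop is a barrier in enthalpy above the reactant at its lowest located minimum at ωB97M-V/def2-TZVP//B3LYP-D3(BJ)/def2-SVP in the gas phase that comes to 43.5 kcal/mol. The third stop is a barrier in free energy (harmonic, 1 atm) above the reactant at its lowest located minimum at ωB97M-V/def2-TZVP//B3LYP-D3(BJ)/def2-SVP in the gas phase that comes to 42.4 kcal/mol. Counted as a shift, going from electronic energy to free energy (harmonic, 1 atm) at B3LYP-D3(BJ)/def2-SVP in the gas phase lowers the barrier, counted from the reactant at its lowest located minimum, by 4.0 kcal/mol. The treatment of the low modes comes next, with a barrier in free energy (low modes after Grimme, 1 atm) above the reactant at its lowest located minimum at ωB97M-V/def2-TZVP//B3LYP-D3(BJ)/def2-SVP in the gas phase that comes to 42.4 kcal/mol.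

For a dissolved species, the standard state of a free energy is the reference concentration at which that species is counted. The new reference brings a barrier in free energy (harmonic, 1 M) above the reactant at its lowest located minimum at ωB97M-V/def2-TZVP//B3LYP-D3(BJ)/def2-SVP in the gas phase that comes to 42.4 kcal/mol. The last stop is a barrier in free energy (low modes after Grimme, 1 M) above the reactant at its lowest located minimum at ωB97M-V/def2-TZVP//B3LYP-D3(BJ)/def2-SVP in the gas phase that comes to 42.4 kcal/mol.

Now to where the step leads, the furan and the departed fragment. The step ends at a reaction energy in electronic energy between the minima at the two ends of the path at ωB97M-V/def2-TZVP//B3LYP-D3(BJ)/def2-SVP in the gas phase that comes to 21.9 kcal/mol. The path also has a reaction energy in electronic energy between the minima at the two ends of the path at B3LYP-D3(BJ)/def2-SVP in the gas phase that comes to 20.4 kcal/mol.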